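`Clc1ccc([C:8]#[N+:6][S-:5])cc1.Cl[C:9]#[CH:2]`

Two bonds have to be made, C8-C9 and S5-C2, and no bond has to be broken outright, as the labelled drawing has it: `Clc1ccc([C:8]#[N+:6][S-:5])cc1.Cl[C:9]#[CH:2]>>Clc1ccc(-[c:8]2[n:6][s:5][cH:2][c:9]2Cl)cc1`. The step drawn here, read from left to right, is a 1,3-dipolar cycloaddition of a nitrile sulfide to an alkyne. The nitrile sulfide is a three-atom unit, C8, N6 and S5 in a row, with a triple bond between C8 and N6, a formal plus charge on N6 and a formal minus charge on S5. C8 carries a benzene ring that has a chlorine atom at the position opposite C8. S5 carries nothing beyond N6. The partner is chloroacetylene, a two-carbon alkyne: C9 bears a chlorine atom, C2 bears a hydrogen, and a triple bond joins them. The product is a neutral isothiazole, a five-membered ring of one nitrogen, one sulfur and three carbons. In it, C8-C9 is a new bond that ties the carbon bearing the chlorophenyl ring to the carbon bearing chlorine, and S5-C2 is a new bond that ties sulfur to the carbon bearing hydrogen. C8-N6 and C9-C2, both triple on the left, are drawn as ring bonds on the right. The energies are electronic, in the gas phase; the two levels differ in how the energy is computed, not in the structures: the geometries are those of B3LYP-D3(BJ)/def2-SVP; by reaction energy is meant the difference between the separate, relaxed molecules of the two sides. This step's reaction energy is -84.2 kcal/mol at B3LYP-D3(BJ)/def2-SVP and -91.2 kcal/mol at ωB97M-V/def2-TZVP: the reaction energy shifts by -7.0 kcal/mol. Within the class, over 396 counted steps, the same change of level shifts the reaction energy by -6.5 kcal/mol in the median, by -8.3 kcal/mol to -4.7 kcal/mol in eight of ten; among those counted, this step lies inside that span. Given a further step of the class, the class's rule gives that step's reaction energy at ωB97M-V/def2-TZVP as the one at B3LYP-D3(BJ)/def2-SVP less 6.5 kcal/mol, usually to within 1.8 kcal/mol, as far as that span reaches from the median; the margin is on the shift between the two levels alone, not on how accurate either level is. Worked on this step, -84.2 kcal/mol less 6.5 kcal/mol makes -90.7 kcal/mol, against -91.2 kcal/mol at ωB97M-V/def2-TZVP, 0.5 kcal/mol away, inside the margin.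

How often such an estimate holds was counted on some computed cases of the class; for further cases it may hold less often.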